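What can be read off the reactant as drawn? In `C[N:2](/[N:4]=[N:9]/N)[CH3:3]` a chain of four nitrogen atoms carries two methyl groups on N2. N2 is bonded to N4, N4 is double-bonded to N9, and N9 bears an amino group.

Which bonds change in channel 2? The labelled reaction is `C[N:2](/[N:4]=[N:9]/N)[CH3:3]>>C/[N:2]=[N:4]/[N:9](N)[CH3:3]`. C3-N2 breaks and C3-N9 forms. In the product N2 and N4 share the double bond, and N9 carries a methyl group beside its amino group. The reacting atoms form a ring of four atoms at the transition state. The product is drawn without formal charges.

Which bonds change in channel 1? The labelled reaction is `C[N:2](/[N:4]=N/N)[CH3:6]>>C[N-:2][N:4](N=[NH2+])[CH3:6]`. C6-N2 breaks and C6-N4 forms, between two nitrogen atoms that are bonded to each other. The product `C[N-:2][N:4]([CH3:6])N=[NH2+]` is drawn with a negative formal charge on N2 and a positive one on the terminal nitrogen.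

What would one expect from these drawings alone? The forecaster reasoned that a methyl shift between directly bonded nitrogens would need a tight three-centre arrangement. It reasoned that a charge-separated product should lie high in a medium that offers no stabilisation, and that the transition state would inherit part of that penalty. The forecaster pictured the four-membered arrangement of channel 2 as the more relaxed one, and it thought that a neutral product should spare that channel any such burden. The forecaster expected that channel 2 would have the clearly lower barrier.

How are the energies counted? By this convention: unless something else is named, an energy here is an electronic energy at B3LYP-D3/TZVP in the gas phase, and a barrier is counted from the reactant as the data set optimised it on its own. The energies are the RGD1 data set's own, at B3LYP-D3/TZVP; the set assigned each saddle point to its reaction with a trained classifier and reports no path followed from any of them at a DFT level; bond orders and charges are ours, at B3LYP-D3(BJ)/def2-SVP on the data set's geometries.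

Concerning the two barriers, the blind forecast that channel 2 would have the lower barrier holds: the barrier in electronic energy at B3LYP-D3/TZVP in the gas phase (above the reactant as the data set optimised it on its own) on channel 1, 76.2 kcal/mol, is higher than that on channel 2, 65.9 kcal/mol. On the size of the gap: the blind forecast of 20.0 kcal/mol for the gap by which channel 2 would lie below the other, both barriers taken in electronic energy at B3LYP-D3/TZVP in the gas phase (above the reactant as the data set optimised it on its own), came out 9.7 kcal/mol too large.

How far have the bonds come at each saddle point? A word on the quantities: bond orders are Wiberg bond orders in the IAO basis and charges are IAO charges, at B3LYP-D3(BJ)/def2-SVP on the data set's geometries. In channel 2, C3-N2 stands at 58% of its change in bond order at the transition state of channel 2, and C3-N9 stands at 39% of its change in bond order. At the transition state of channel 2, C3-N9 is less advanced than C3-N2. In channel 1, C6-N2 stands at 61% of its change in bond order at the transition state of channel 1, and C6-N4 stands at 48% of its change in bond order. For both, the transition state is central in both channels.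

Where does the charge sit on the shifting methyl carbon and its two nitrogen partners? The calculation finds a charge of -0.35 e on C3 at the transition state of channel 2, a charge of -0.18 e on N2 and a charge of -0.08 e on N9. The other saddle point shows a charge of -0.23 e on C6 at the transition state of channel 1, a charge of -0.23 e on N2 and a charge of 0.01 e on N4.

How do the two product sides compare? Here the reaction energy in electronic energy at B3LYP-D3/TZVP in the gas phase (between the molecules of the two sides, each as the data set optimised it on its own) on channel 1, 17.8 kcal/mol, is higher than that on channel 2, 4.6 kcal/mol.

What is the verdict on the fork? Channel 2 has the lower barrier of the two channels told here, and the barrier in electronic energy at B3LYP-D3/TZVP in the gas phase (above the reactant as the data set optimised it on its own) of channel 2 lies 10.3 kcal/mol below that of channel 1.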